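Which bonds change in the step `CC(=O)[C@H:4]1[C:1](=O)[O:8][C:6]1=C(C)C>>CC(=O)[CH:4]=[C:1]=O.CC(C)=[C:6]=[O:8]`, and how high is its barrier?

C4-C6 and C1-O8 have to be broken, and no bond has to be made between atoms that are unbonded in the reactant. The step drawn here, read from left to right, is a [2+2] cycloreversion of a 4-alkylidene beta-lactone to two ketenes. The reactant `CC(=O)[C@H:4]1[C:1](=O)[O:8][C:6]1=C(C)C` has a four-membered ring of C4, C1, O8 and C6, in which O8 is the ring oxygen of an ester group whose carbonyl carbon is C1. C6 carries an exocyclic double bond to a carbon with two methyl groups. C4 is a stereocentre, bearing one hydrogen and an acetyl group. Of the remaining ring bonds, C4-C1 rises to a double bond and O8-C6 rises to a double bond. The product `CC(=O)[CH:4]=[C:1]=O` is the ketene built on C4-C1, with C1 as its central carbon. The product `CC(C)=[C:6]=[O:8]` is the ketene built on O8-C6, with C6 as its central carbon and O8 as its oxygen.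

The geometries are those optimised in the gas phase, and a solvent model enters by single-point energies on them; barriers are heights above the reactant at its lowest located minimum; the level is B3LYP-D3(BJ)/def2-SVP throughout, and the kind of energy is electronic. The barrier of this step is 49.0 kcal/mol in the gas phase, 46.8 kcal/mol in a conductor-like polarizable continuum model of toluene: the change of medium shifts the barrier by -2.2 kcal/mol. Across the 55 steps counted in this class, eight of ten shifts lie from -3.6 kcal/mol to -1.5 kcal/mol, around a median of -2.5 kcal/mol; this step, itself counted, lies within that span. As for a further step of this class, the barrier in the conductor-like model of toluene is estimated as the one in the gas phase less 2.5 kcal/mol, the margin being 1.1 kcal/mol, the farthest that the span runs from its median; the margin is as wide as the shift scatters in the class and says nothing of a model's accuracy. With this step's own numbers the rule reads 49.0 kcal/mol less 2.5 kcal/mol, or 46.5 kcal/mol; the calculation in the conductor-like model of toluene gives 46.8 kcal/mol; the two lie 0.3 kcal/mol apart, inside the margin; with nothing taken off the gap would be 2.2 kcal/mol.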